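`O=[C:9]1[C@H:3]2[CH:2]=[CH:5][C@@H:1]([O:4]1)[CH:6]=[CH:11]2>>O=[C:9]=[O:4].[cH:3]1[cH:2][cH:5][cH:1][cH:6][cH:11]1`

`COB(OC)[C:11]1=[CH:6][C@@H:1]2[CH:5]=[CH:2][C@H:3]1[C:9](=O)[O:4]2>>O=[C:9]=[O:4].COB(OC)[c:11]1[cH:3][cH:2][cH:5][cH:1][cH:6]1`

Each of the two reactions drawn here, read from left to right, is a retro-Diels-Alder loss of carbon dioxide from the bicyclic adduct of a 2-pyrone and an alkyne.

Both the hydrogen member and the dimethoxyboryl member start from the same skeleton: two bridgehead carbons, C1 and C3, joined by three two-atom bridges. One bridge is C2-C5, drawn as a double bond; a second is C11-C6, also drawn double; the third is the ester unit, with C9 bonded to C3 and O4 bonded to C1. C9 also carries a carbonyl oxygen. In both reactions the same two bonds break, C3-C9 and C1-O4, and no bond forms between atoms that were apart. O4-C9 rises to a double bond. The six carbons C1, C2, C3, C5, C6 and C11 form a six-membered ring in the reactant, and this ring is drawn as a benzene ring in the product. The one change is the group on C11: hydrogen in the hydrogen member, a boron atom bearing two methoxy groups in the dimethoxyboryl member. C11 has no bond that breaks; it stands next to C3, an atom of a breaking bond. Both reactions give carbon dioxide; the six-membered ring leaves as benzene in the hydrogen member and as benzene with the dimethoxyboryl group still on C11 in the dimethoxyboryl member.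

Two barriers that lie 1.0 kcal/mol or less apart count as too close to call; the geometries come from B3LYP-D3(BJ)/def2-SVP for both levels; every barrier below is an electronic energy in the gas phase; for either member a barrier is the height above the reactant at its lowest located minimum. At B3LYP-D3(BJ)/def2-SVP, the hydrogen member has a barrier of 13.9 kcal/mol and the dimethoxyboryl member one of 15.8 kcal/mol, a gap of 1.9 kcal/mol with the hydrogen member as the lower. The hydrogen member's barrier stands at 18.7 kcal/mol and the dimethoxyboryl member's at 20.5 kcal/mol at ωB97M-V/def2-TZVP; the hydrogen member's is the lower by 1.8 kcal/mol. Set against B3LYP-D3(BJ)/def2-SVP, ωB97M-V/def2-TZVP moves the hydrogen member's barrier by +4.8 kcal/mol and the dimethoxyboryl member's by +4.7 kcal/mol; with its sign, as the dimethoxyboryl member's barrier less the hydrogen member's, the gap reads +1.9 kcal/mol and then +1.8 kcal/mol: a move of 0.1 kcal/mol. For the 330 pairs counted in this class, which 248 reactions make up, by size, the median move is 4.9 kcal/mol for a barrier and 0.2 kcal/mol for a gap, and eight gaps of ten move by 0.4 kcal/mol or less; 130 of the pairs have a gap that is called at B3LYP-D3(BJ)/def2-SVP: at ωB97M-V/def2-TZVP the order is kept in 119 of these, turned round in none and too close to call in 11; this pair is among those counted. As for a further pair of this class, take the gap at B3LYP-D3(BJ)/def2-SVP as the estimate of the gap at ωB97M-V/def2-TZVP, usually to within 0.4 kcal/mol; a single barrier is another matter: its median move, 4.9 kcal/mol, is at least twice the gap's, 0.2 kcal/mol; the 0.4 kcal/mol comes from the spread of the gaps' moves and says nothing of the error of either level. With 0.1 kcal/mol, the move of this pair's gap lies within the allowance of 0.4 kcal/mol; the hydrogen member has the lower barrier at B3LYP-D3(BJ)/def2-SVP and at ωB97M-V/def2-TZVP alike: the order holds.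

How often such an estimate holds was counted on some computed cases of the class; for further cases it may hold less often.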